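Next to the moving part of `c1ccccc1[C@@H](NC(Nc1cccc(c1)Cl)=O)[C:2]([NH:4][c:1]1c(cccc1)C)=[O:3]`, compound P, the nitrogen N4 carries H4 and, through C1, a benzene ring with a methyl group on the ring carbon beside C1. The carbonyl carbon C2 holds O3 and a stereogenic carbon bearing a phenyl ring and a urea chain. In `C1Cc2s[c:8](cc2CC1)[C:11]([NH:10][c:6]1cccc(c1F)-c1nc(c(n(C)c1)=O)Nc1ccc([C@@H]2C(=O)N(C)CCN2C)cc1)=[O:9]`, compound Q, N10 carries H10 and, through C6, a benzene ring with fluorine on the ring carbon beside C6. The carbonyl carbon C11 holds O9 and C8, a member of a thiophene ring fused to a saturated carbocycle. In `[C@H:13]1(CCCN(c2cc(F)c(Oc3ccnc(N)c3Cl)cc2)S1(=[O:16])=O)[C:17](=[O:12])[NH:15][c:14]1ccc(C)cc1`, compound R, N15 carries H15 and, through C14, a benzene ring with a methyl group opposite C14. The carbonyl carbon C17 holds O12 and C13, a ring carbon bonded to the sulfur of a cyclic sulfonamide, and O16 is one of the oxygens on that sulfur.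

In each the step is a turn around the bond from carbon to nitrogen in an N-aryl amide. How do the barriers rank across the series? Both geometries and energies were produced by OrbMol v2, a neural network potential. Each path is taken in turn, in the order of the drawings.

C1 and H4 of compound P trade places: C1 is on the side of O3 at the start, H4 at the end. At the start C2-N4 of compound P is 1.36 Å, at the saddle point 1.43 Å, at the end 1.36 Å. A turn about C1-N4 of compound P comes with the motion. Barriers count from the starting form, as gas-phase electronic energy. The path passes through a saddle point 18.0 kcal/mol above the start for compound P. Each barrier comes from one starting conformer only. End minus start of compound P is 0.2 kcal/mol, too little to call one the lower.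

The fluorine-bearing anilide comes next. C6 and H10 of compound Q trade places: C6 is on the side of O9 at the start, H10 at the end. At the start C11-N10 of compound Q is 1.37 Å, at the saddle point 1.45 Å, at the end 1.38 Å. A turn about C6-N10 of compound Q comes with the motion. C11-C8 of compound Q turns as well on the way. The profile here gives a 12.9 kcal/mol barrier for compound Q. The end of compound Q lies 4.3 kcal/mol above the start.

The sulfonamide-bearing amide comes last. The side of O12 of compound R is held by C14 at the start and by H15 at the end. C17-N15 of compound R reads 1.43 Å in the transition structure, against 1.35 Å at the start and 1.36 Å at the end. At the start H15···O16 of compound R is 2.0 Å, at the transition state 2.8 Å, at the end 4.0 Å. C14-N15 of compound R turns as well on the way. A turn about C17-C13 of compound R comes with the motion. Energies along this path give a climb of 24.6 kcal/mol to the saddle point for compound R. The second minimum of compound R sits 8.0 kcal/mol above the first.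

OrbMol v2 was trained to match ωB97M-V with def2-TZVPD. Each path was followed from the start through the saddle point to the end. A single way over the top was located for each molecule, and more may exist. The answer to the question now follows from the barriers above. Ranked by rising barrier: compound Q, compound P, compound R. Read across the series, the carbonyl partner runs from a thiophene ring in compound Q through a urea-bearing carbon in compound P to a sulfonamide-bearing carbon in compound R. These molecules differ in more than the groups next to the axis.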